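Stand with me at the reactant end of the path, where every bond is still as drawn. You have two molecules. One is `[CH2:8]=[NH+:4][CH2-:9]`, three heavy atoms in a row, with N4 in the middle carrying a formal positive charge, C9 carrying a formal negative charge, and C8 drawn with a double bond to N4. The other is `N[C:3](=O)[CH3:6]`, an amide whose carbonyl carbon C3 holds the methyl carbon C6.

Now look at the product, `N[C:3](=O)[CH2:9][NH:4][CH2:8][CH3:6]`. What has happened? The three-atom unit stands between C3 and C6. C9-C3 forms. C8-C6 forms. C6-C3 breaks. Two bonds form and one breaks, all in the same step. Count the reacting atoms: C9, N4, C8, C6 and C3. At the transition state they form a ring of five atoms.

That leaves you with questions the drawings alone cannot settle. Do the bonds change all at once or in sequence? Where on the path does the transition state lie? How high is the barrier?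

Two conventions, then we walk. For the bonds, by bond order is meant the Wiberg bond order in the IAO basis, by charge the IAO charge. For the energies, what follows is electronic energy at B3LYP-D3(BJ)/def2-SVP in the gas phase wherever nothing else is named, with each barrier counted from the complex of the two partners.

Begin with the sequence. The calculation finds that along the path C9-C3 changes before C8-C6. And the bond from the carbonyl carbon to its methyl group? Here along the path C6-C3 lags behind C9-C3.

Now stop in the middle of the stretch and look at all three contacts around C3 and C6. What holds the methyl carbon there, and what has C9 achieved? In the computed path, at 51% of the stretch of the path in which the bonds change the electronic energy at B3LYP-D3(BJ)/def2-SVP in the gas phase is 39.3 kcal/mol above the complex of the two partners, with C9-C3 at 1.66 Å (bond order 0.74), C8-C6 at 2.72 Å (0.06), C6-C3 at 1.74 Å (0.81).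

Keep your eye on C6 from here on. It is the atom that has to change partners, giving up C3 and taking C8, so the two distances from C6 are what you read at the next stop. First, though, where is the top? On this path the transition state lies at 65% of the stretch of the path in which the bonds change.

Move on past the top and ask the same thing of the methyl carbon again. To which neighbour does it belong now? The optimised path has it that at 76% of the stretch of the path in which the bonds change the electronic energy at B3LYP-D3(BJ)/def2-SVP in the gas phase is 42.7 kcal/mol above the complex of the two partners, with C9-C3 at 1.57 Å (bond order 0.89), C8-C6 at 2.43 Å (0.51), C6-C3 at 2.21 Å (0.25).

What is the overall form of such a path, with one bond made and a methyl group then handed across? According to the calculation, the path runs in two stages through a single transition state, with no minimum between them.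

Finally the height, which is the question you have been waiting for. How much does it cost to push the three-atom unit into the bond between C3 and C6? From the geometries of the path itself comes a barrier in electronic energy above the complex of the two partners at B3LYP-D3(BJ)/def2-SVP in the gas phase that comes to 47.8 kcal/mol. Single-point energies on the same geometries give a barrier in electronic energy above the complex of the two partners at ωB97M-V/def2-TZVP//B3LYP-D3(BJ)/def2-SVP in the gas phase that comes to 45.9 kcal/mol.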